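Start with the groups beside the axis; they are the way into your question of what each amide pays to turn. Both drawings put a carbonyl carbon at one end of that axis and, at the other, a nitrogen carrying one hydrogen and one aromatic ring. Take `c1ccc2oc(=[O:7])[c:8]([C:5]([NH:2][c:1]3nc4ccccc4[nH:3]3)=[O:6])cc2c1`, molecule A, and `C[C@@H]1CCCCN1S(=O)(=O)[c:16]1cccc[c:15]1[NH:9][C:13](=[O:12])[c:14]1n(C)nc(C(F)(F)F)[cH:11]1`, molecule B. The origin of both energies and geometries is a neural network potential named OrbMol v2. Read the shared frame first: O6 on C5 and H2 on N2 in the first drawing, O12 on C13 and H9 on N9 in the second. Each shows a rotation around the carbon-nitrogen bond in an N-aryl amide. The neighbours part ways from there. In molecule A, C5 sits on C8 of a six-membered lactone ring fused to benzene, and the ring carbon beside C8 carries O7; N2 sits on C1 of a benzimidazole, whose ring nitrogen holds H3. In molecule B, C13 sits on C14 of a five-membered ring with two adjacent nitrogens, one bearing a methyl group, with a trifluoromethyl group across the ring; N9 sits on C15 of a benzene ring, and the neighbouring C16 bears a sulfonyl group tied to the nitrogen of a methylpiperidine. The molecules differ in more than the groups next to the axis.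

Now follow the lactone amide. C1 and H2 of molecule A trade places: C1 is on the side of O6 in the form it leaves, H2 in the form it reaches. N2-C1 of molecule A turns as well on the way, and C5-C8 of molecule A turns as well on the way. C5-N2 of molecule A is 1.35 Å in the form it leaves, 1.45 Å at the transition state and 1.37 Å in the form it reaches. Three contacts carry the story, each between a hydrogen on nitrogen and a carbonyl oxygen. In the form it leaves H2···O7 of molecule A is 1.9 Å, at the saddle point 3.9 Å, in the form it reaches 4.1 Å. The distance H3···O6 of molecule A goes from 2.1 Å in the form it leaves to 3.6 Å in the transition state and to 4.3 Å in the form it reaches. The distance H3···O7 of molecule A goes from 5.3 Å in the form it leaves to 2.0 Å in the transition state and to 2.0 Å in the form it reaches. Barriers start from the starting minimum, in gas-phase electronic energy. That path carries a 23.3 kcal/mol barrier for molecule A. Each barrier comes from one starting conformer only. Counted from the start, the final form of molecule A is 11.3 kcal/mol higher. The potential imitates ωB97M-V with def2-TZVPD.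

Turn to the pyrazole amide. C15 and H9 of molecule B trade places: C15 is on the side of O12 in the form it leaves, H9 in the form it reaches. At the transition state C15 and H9 of molecule B straddle the carbonyl plane and lean away from O12. The torsion O12-C13-N9-H9 of molecule B is about 175° in the form it leaves, 106° at the saddle point and about 30° in the form it reaches. The torsion O12-C13-N9-C15 of molecule B goes from about 5° in the form it leaves to -116° in the transition structure and to about -170° in the form it reaches. C13-N9 of molecule B is 1.36 Å in the form it leaves, 1.43 Å in the transition structure and 1.38 Å in the form it reaches. Check the nitrogen and the carbonyl as well. The total of the bond angles around N9 of molecule B goes from 359° in the form it leaves to about 345° at the saddle point and to 358° in the form it reaches. C13-O12 of molecule B reads 1.20 Å at the transition state, against 1.22 Å in the form it leaves and 1.21 Å in the form it reaches. A turn about C15-N9 of molecule B comes with the motion. The twist about C15-N9 (zero when flat) of molecule B moves from about 30° through about 25° at the transition state to about 35°. In the form it leaves the tilt about C13-C14, counted from flat, of molecule B is about 5°, at the saddle point about 5°, in the form it reaches about 35°. The energy profile holds a climb of 15.5 kcal/mol to the saddle point for molecule B and a return barrier of molecule B of 5.8 kcal/mol. The second minimum of molecule B sits 9.7 kcal/mol above the first. Each molecule has one computed transition state here, and more may exist. Set the two climbs side by side for your answer. The barrier of molecule A is 7.8 kcal/mol higher than that of molecule B.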